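To find the bonds that have to be made and broken, by their atom labels, read the reaction as drawn: `N#C[c:7]1[cH:1][cH:8]o[cH:9]1.C1CC1[CH:6]=[O:5]>>N#C[C:7]1=[CH:1][C@H:8]2O[C@@H:9]1[C@H:6](C1CC1)[O:5]2`. As drawn, from left to right, this step is a hetero-Diels-Alder reaction of a diene with a heterodienophile. The diene is the furan ring of `N#C[c:7]1[cH:1][cH:8]o[cH:9]1`, a five-membered ring of four carbons and one oxygen. C8 and C9 are the two ring carbons joined to that oxygen, and each carries a hydrogen. C1 carries a hydrogen too, and C7, bonded to C9 and C1, carries the cyano group. The heterodienophile is the aldehyde `C1CC1[CH:6]=[O:5]`: C6 is the carbonyl carbon, double-bonded to O5, and it bears one hydrogen and a cyclopropyl ring. Two bonds form: C9-C6 joins one furan carbon to the carbonyl carbon, and C8-O5 joins the other furan carbon to the carbonyl oxygen. No bond breaks outright; four bonds change order instead. C9-C7 and C1-C8, the two double bonds of the furan as drawn, each drop to a single bond. C6-O5 drops to a single bond as well, and C7-C1 rises to a double bond. The reacting atoms form a ring of six atoms at the saddle point, in the exo shape. The product `N#C[C:7]1=[CH:1][C@H:8]2O[C@@H:9]1[C@H:6](C1CC1)[O:5]2` is a bridged bicycle. C8 and C9 are its bridgeheads, linked three ways: through the furan oxygen, through C1 and C7, which now carry the double bond, and through O5 and C6. C8 now bears two oxygens, and C6 bears O5, C9, the cyclopropyl ring and its hydrogen. Electronic energies in the gas phase, barriers from the separated molecules; both levels on geometries from B3LYP-D3(BJ)/def2-SVP. This step's barrier is 30.9 kcal/mol at M06-2X/def2-TZVP and 29.4 kcal/mol at ωB97M-V/def2-TZVP: it moves by -1.5 kcal/mol. For that change the class's median is -0.2 kcal/mol over 638 steps computed alike; eight of ten lie between -1.2 kcal/mol and +0.8 kcal/mol; this step lies under the lower end of that span. Between M06-2X/def2-TZVP and ωB97M-V/def2-TZVP the class's median move is small, -0.2 kcal/mol: on a next step of this class computed alike it is the allowance that counts: 1.0 kcal/mol around the barrier at M06-2X/def2-TZVP with the median added, as in eight of ten or more of these steps. Held against this step: the sum, 30.7 kcal/mol, lies 1.3 kcal/mol from the barrier at ωB97M-V/def2-TZVP, 29.4 kcal/mol: outside the allowance.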